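`CC[N:8]=[N+:5]=[N-:7].COB(OC)[C:9]#[CH:4]`

Student: When ethyl azide meets the alkynyl boronate, what happens to the bonds along the way, and how high is the climb?

Start with the bonds that have to be made. N8-C9 forms and N7-C4 forms; nothing is broken outright. The azide is `CC[N:8]=[N+:5]=[N-:7]`, and the alkyne is `COB(OC)[C:9]#[CH:4]`. N8 is the nitrogen that carries the ethyl group, N5 is the middle nitrogen with the formal positive charge, and N7 is the terminal nitrogen with the formal negative charge. On the alkyne, C9 is the carbon attached to boron, and C4 is the terminal carbon with its hydrogen. Join N8 to C9 and N7 to C4 and a ring closes, made of N8, N5, N7, C4 and C9. The product is `CC[n:8]1[n:5][n:7][cH:4][c:9]1B(OC)OC`, a five-membered ring in which the boron group stands on the carbon next to the ethyl-bearing nitrogen. Within the alkyne, C9-C4 is drawn as a triple bond at the start and becomes a ring bond in the product.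

That leaves the things the drawing cannot tell you. Where do the four reacting atoms stand at the start of the bond changes, and what is the energy there? Where on the path does the transition state lie? Do the bonds change in one go or in separate stages? How high is the barrier?

Two conventions come before any number. For the bonding, by bond order is meant the Wiberg bond order in the IAO basis, by charge the IAO charge. For the energies, what follows is electronic energy at B3LYP-D3(BJ)/def2-SVP in the gas phase wherever nothing else is named, with each barrier counted from the complex of the two partners.

Now walk the path from the reactant end, and keep your eyes on the two gaps between the partners, nitrogen to carbon on each side. In the calculation, 2% into the stretch of the path in which the bonds change, the electronic energy at B3LYP-D3(BJ)/def2-SVP in the gas phase stands at 10.4 kcal/mol above the complex of the two partners; N8-C9 is 2.54 Å long (bond order 0.06), N7-C4 is 2.41 Å long (0.10).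

Next, look for the top of the hill. On the computed path, the transition state lies at 30% of the stretch of the path in which the bonds change. As for its character, judged by how far the bond changes have come, the transition state is early.

Your question about stages has its own answer: along the path the bonds change in one stage. Each new bond also has a marker of its progress. For the bond to the boron-bearing carbon, N8-C9 reaches half of its change at 60% of the stretch of the path in which the bonds change. For the bond to the terminal carbon, N7-C4 reaches half of its change at 46% of that stretch.

Beyond these markers, look at the same two contacts again, now on the product side of the hill, and read lengths and bond orders against those of the opening point. There, 75% into the stretch of the path in which the bonds change, the electronic energy at B3LYP-D3(BJ)/def2-SVP in the gas phase stands at 17.8 kcal/mol below the complex of the two partners; N8-C9 is 1.81 Å long (bond order 0.84), N7-C4 is 1.43 Å long (1.15).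

What remains is the height of the hill itself. The path's own level yields a barrier in electronic energy above the complex of the two partners at B3LYP-D3(BJ)/def2-SVP in the gas phase that comes to 18.0 kcal/mol. An energy evaluated on the same geometries with the second method gives a barrier in electronic energy above the complex of the two partners at ωB97M-V/def2-TZVP//B3LYP-D3(BJ)/def2-SVP in the gas phase that comes to 22.8 kcal/mol.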